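`CC(=O)[C:1]#[N+:9][O-:7].CC(C)(C)[C:2]#[CH:8]`

Two bonds have to be made in this step: C1-C8 forms and O7-C2 forms. None is broken outright. The reactants are `CC(=O)[C:1]#[N+:9][O-:7]`, in which C1, N9 and O7 stand in a row and C1 carries an acetyl group, and the alkyne `CC(C)(C)[C:2]#[CH:8]`, in which C2 bears the tert-butyl group and C8 a hydrogen. As drawn, the C1-N9 triple bond and the C8-C2 triple bond each give up bond order on the way to `CC(=O)[c:1]1[n:9][o:7][c:2](C(C)(C)C)[cH:8]1`. The product holds a ring of five atoms, with the tert-butyl group on the carbon next to oxygen. At the saddle point the reacting atoms C1, N9, O7, C2 and C8 form a ring of five atoms.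

How high is the barrier of this ring closure? And is there one number for it, or does the answer depend on how the energy of the same saddle point is evaluated? A convention has to be fixed before any value is quoted: what follows is electronic energy at ωB97M-V/def2-TZVP on geometries from B3LYP-D3(BJ)/def2-SVP in the gas phase wherever nothing else is named, with each barrier counted from the separated molecules. Under this convention the calculation finds a barrier of 9.6 kcal/mol in electronic energy above the separated molecules at ωB97M-V/def2-TZVP//B3LYP-D3(BJ)/def2-SVP in the gas phase.

What do other levels give on the very same geometries? Set side by side, the barrier in electronic energy above the separated molecules in the gas phase, always with the saddle point and the minima on both sides as optimised at B3LYP-D3(BJ)/def2-SVP, comes to 3.3 kcal/mol at B3LYP-D3(BJ)/def2-SVP, 7.1 kcal/mol at M06-2X/6-31G(d), 3.8 kcal/mol at PBE0-D3(BJ)/def2-SVP and 9.6 kcal/mol at ωB97M-V/def2-TZVP. Each result can be read against the level at which the geometry itself was optimised. For the first of them, going from B3LYP-D3(BJ)/def2-SVP to M06-2X/6-31G(d)//B3LYP-D3(BJ)/def2-SVP, in electronic energy in the gas phase, raises the barrier, counted from the separated molecules, by 3.8 kcal/mol. For the other, going from B3LYP-D3(BJ)/def2-SVP to PBE0-D3(BJ)/def2-SVP//B3LYP-D3(BJ)/def2-SVP, in electronic energy in the gas phase, moves the barrier, counted from the separated molecules, by 0.4 kcal/mol, which counts as about the same.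

What does a surrounding medium do to the number? Two solvents come in, each described in two ways. To begin, going from the gas phase to a conductor-like polarizable continuum model of toluene at B3LYP-D3(BJ)/def2-SVP, in electronic energy, raises the barrier, counted from the separated molecules, by 1.5 kcal/mol. Next, going from the gas phase to the SMD (solvation model based on density) continuum model of toluene at B3LYP-D3(BJ)/def2-SVP, in electronic energy, raises the barrier, counted from the separated molecules, by 2.2 kcal/mol. Then going from the gas phase to a conductor-like polarizable continuum model of acetonitrile at B3LYP-D3(BJ)/def2-SVP, in electronic energy, raises the barrier, counted from the separated molecules, by 2.8 kcal/mol. Finally, going from the gas phase to the SMD (solvation model based on density) continuum model of acetonitrile at B3LYP-D3(BJ)/def2-SVP, in electronic energy, raises the barrier, counted from the separated molecules, by 3.1 kcal/mol.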